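Two small cumulenes meet here, an ethyl isocyanate and carbon dioxide: `C[CH2:8][N:9]=[C:1]=O.O=[C:7]=[O:2]>>C[CH:8]1[C:1](=O)[N:9]1[C:7](=O)[OH:2]`. Partner A is `C[CH2:8][N:9]=[C:1]=O`, which bears C1, H8, C8 and N9, and partner B is `O=[C:7]=[O:2]`, which bears O2 and C7. The drawn product is a three-membered lactam ring whose nitrogen carries a carboxylic acid group. Bonds C8-C1, O2-H8 and N9-C7 form, and C8-H8 breaks. At the reactant end of the path the two partners lie side by side in one complex.

The Wiberg bond orders (IAO basis, at B3LYP-D3(BJ)/def2-SVP) of the bonds that change, each at the reactant end of the path, at the transition state and at the product end: C8-C1 0.01, 0.39, 0.91; O2-H8 0.00, 0.70, 0.84; N9-C7 0.01, 0.84, 1.01; C8-H8 0.94, 0.14, 0.00; C7-O2 1.92, 1.19, 1.06; N9-C1 1.99, 1.46, 1.08.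

C8-H8 is the bond from the methylene carbon of the ethyl group to the hydrogen that ends up on the acid oxygen, and C8-C1 is the bond that closes the small ring onto the isocyanate carbon. In the calculation, at the transition state C8-H8, which breaks, has gone through 85% of its change in bond order, the most among the bonds that form or break, and C8-C1, which forms, through 42%, the least.

Again reactant end, transition state, product end of the path: the named atoms' IAO charges, at B3LYP-D3(BJ)/def2-SVP, in e: C8 -0.11, -0.29, -0.07; H8 0.15, 0.33, 0.36; O2 -0.35, -0.43, -0.46; C7 0.68, 0.59, 0.59; N9 -0.32, -0.16, -0.28; C1 0.49, 0.52, 0.46.

C8 is the carbon next to the methyl group, and N9 is the isocyanate nitrogen sitting beside it. For these two neighbours, at the transition state C8 is more negative than at the reactant end of the path, by 0.18 e, and than at the product end, by 0.22 e; at the transition state N9 is more positive than at the reactant end of the path, by 0.16 e, and than at the product end, by 0.12 e. H8 is the hydrogen travelling from that carbon to an oxygen of carbon dioxide, and on the way to the transition state H8 has become more positive by 0.18 e: the largest such shift among the named atoms. Across the new link N9-C7 between the two molecules, partner A as a whole bears a net charge of +0.27 e at the transition state: it has given up that much negative charge to the other partner.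

Added up over the changing bonds that end at one atom, the Wiberg orders at the reactant end of the path, at the transition state and at the product end come to: C8 (C8-C1 and C8-H8): 0.95, 0.53, 0.91, lowest at the transition state; N9 (N9-C7 and N9-C1): 2.00, 2.30, 2.09, highest at the transition state; H8 (O2-H8 and C8-H8): 0.94, 0.84, 0.84, at the transition state neither lowest nor highest by as much as 0.10.

Where a labelled atom with two or more changing bonds is more negative at the transition state than at either end of the path, the sum of these bonds' orders is lowest at the transition state, by 0.10 or more against both ends, in 95 of every 100 such atoms in the steps computed for this set as this one was, neither lowest nor highest by that much in 5, and highest in 0; C8 belongs to the 95 with the lowest sum at the transition state.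

For closing the lactam ring and making the acid group in the same step, the computed path has a barrier in electronic energy above the separated molecules at ωB97M-V/def2-TZVP//B3LYP-D3(BJ)/def2-SVP in the gas phase that comes to 76.0 kcal/mol.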